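What happens to the bonds in `CC(=O)[N-:3][N+:7](C)=[CH2:1].O=C[CH:4]=[CH2:5]>>CC(=O)[N:3]1[N:7](C)[CH2:1][CH2:5][C@H:4]1C=O`, and what barrier does the calculation give for this step?

Two bonds have to be made, C1-C5 and N3-C4, while C1-N7 drops to a single bond and C5-C4 drops to a single bond. As drawn, from left to right, this step is a 1,3-dipolar cycloaddition of an azomethine imine to an alkene.

The azomethine imine is `CC(=O)[N-:3][N+:7](C)=[CH2:1]`. Its three-atom chain runs from C1 through N7 to N3. C1 is a methylene end, doubly bonded to N7. N7 carries the formal positive charge and a methyl group. N3 carries the formal negative charge and an acetyl group, whose carbonyl stays as drawn in this step. The alkene is `O=C[CH:4]=[CH2:5]`. Its double bond joins C4 and C5: C5 is a methylene end with two hydrogens, and C4 carries one hydrogen and a formyl group, whose carbon-oxygen double bond also stays as drawn. The methylene end C1 meets the methylene end C5, and the negatively charged N3 meets C4, the carbon with the formyl group. The saddle point between these structures is endo, with the formyl group's carbonyl s-cis to the reacting C4-C5 double bond. The product is `CC(=O)[N:3]1[N:7](C)[CH2:1][CH2:5][C@H:4]1C=O`: a five-membered ring of N3, N7, C1, C5 and C4, closed by the two new bonds, with no formal charges left. In it N3 keeps the acetyl group, N7 the methyl group, and C4, now a stereocentre drawn with one configuration, the formyl group and its hydrogen.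

The geometries come from B3LYP-D3(BJ)/def2-SVP; the barriers, electronic energies in the gas phase, count from the complex of the two partners. A complex of the two molecules lies 4.9 kcal/mol below them at B3LYP-D3(BJ)/def2-SVP, and the saddle point 0.2 kcal/mol below them: counted from the separated molecules the barrier would be negative, so the barriers here count from the complex. One caution: in a basis of this size each partner borrows the other's basis functions once the two are close, which lowers the complex and the transition state by a few kcal/mol against the separated molecules (basis-set superposition). From B3LYP-D3(BJ)/def2-SVP to ωB97M-V/def2-TZVP this step's barrier goes from 4.7 kcal/mol to 9.2 kcal/mol: by +4.5 kcal/mol. Over 133 steps of the class, computed alike, that change has a median of +3.7 kcal/mol; its middle eight tenths run from +2.5 kcal/mol to +4.4 kcal/mol: this step lies over the upper end of that span. What to allow for on a next step of this class computed alike: 1.2 kcal/mol around the barrier at B3LYP-D3(BJ)/def2-SVP with the class's median added, as in eight of ten or more of these steps. This step's own sum, 8.4 kcal/mol, misses its barrier at ωB97M-V/def2-TZVP by 0.8 kcal/mol: within the allowance; the allowance is the longer of the span's two sides, so a step beyond the span's nearer end can still lie within the allowance; taken as it is, the barrier at B3LYP-D3(BJ)/def2-SVP misses that at ωB97M-V/def2-TZVP by 4.5 kcal/mol; this step is itself among the 133 steps counted.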